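Look at the reaction as drawn with me: `C[C:9]1(C)[CH2:8][O:7][C@@H:1]1C>>C[CH:1]=[O:7].C[C:9](C)=[CH2:8]`. Which groups sit on the reacting atoms? On C1 you find one methyl group and one hydrogen, on C9 two methyl groups, and on C8 two hydrogens. O7 is the ring oxygen. The class of this step gathers steps that start from one molecule, drawn from two public data sets and recomputed alike, in each of which, as here, a carbon-carbon bond breaks, a carbon-oxygen bond breaks, a carbon-carbon single bond becomes a double bond and a carbon-oxygen single bond becomes a double bond. Of a structure only the changing bonds, and which of them have an atom in common, decide on membership; 9 non-hydrogen atoms is the largest member's size.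

What is the starting molecule? It is `C[C@H:1]1[O:7][CH2:8][C:9]1(C)C`, an oxetane: a saturated ring of three carbons and one oxygen, with C1 and C8 as the two carbons bonded to O7 and C9 as the carbon opposite O7. How does one molecule become two? C1-C9 breaks and O7-C8 breaks, and these two bonds share no atom. What is new in the products? C8-C9 rises to a double bond: that gives isobutene, `[CH2:8]=[C:9](C)C`, in which C9 now bears two methyl groups and C8 is a methylene end. C1-O7 rises to a double bond: that gives acetaldehyde, `C[CH:1]=[O:7]`, in which C1 now bears a methyl group and a hydrogen, and O7 is the carbonyl oxygen.

Electronic energies in the gas phase, barriers from the minimum at the reactant end of the path; both levels on geometries from B3LYP-D3(BJ)/def2-SVP. At B3LYP-D3(BJ)/def2-SVP this step's barrier is 64.4 kcal/mol, at ωB97M-V/def2-TZVP 66.8 kcal/mol: a move by +2.4 kcal/mol. In its class, 99 steps computed alike, the same change comes to +3.8 kcal/mol in the median and to between +1.7 kcal/mol and +5.4 kcal/mol in eight of ten: this step lies inside that span. Take the barrier at B3LYP-D3(BJ)/def2-SVP of a next step computed alike and add the median of its class; the barrier at ωB97M-V/def2-TZVP should lie within 2.1 kcal/mol of that: it held in eight of ten or more of these steps. With nothing added this step's barriers at B3LYP-D3(BJ)/def2-SVP and at ωB97M-V/def2-TZVP lie 2.4 kcal/mol apart; adding the median gives 68.2 kcal/mol and leaves 1.4 kcal/mol: within the allowance. The 99 steps counted include this step.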